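On the board stands `COC(=O)[C:6](C#N)=[N+:4]=[N-:7].COC[C:2](C)=[S:9]>>COC[C@:2]1(C)[N:7]=[N:4][C@@:6](C#N)(C(=O)OC)[S:9]1`, and the bonds we have to make are C6-S9 and N7-C2. In the same step C6-N4 drops to a single bond and S9-C2 drops to a single bond. Let us read the atoms off the drawing. The diazo carbon C6 carries the ester group and the cyano group, and N7 is the terminal nitrogen. The thiocarbonyl carbon C2 carries a methyl group and a methoxymethyl group. Sulfur S9 ends up bonded to C6, and N7 ends up bonded to C2.

The step drawn here, read from left to right, is a 1,3-dipolar cycloaddition of a diazo compound to a thiocarbonyl group.

At the saddle point the reacting atoms form a ring of five atoms: C6, N4, N7, C2 and S9. We have that saddle point and the minima on both sides optimised at B3LYP-D3(BJ)/def2-SVP, and every other level is a single point on those geometries. How high does the saddle point stand, and how far does that number differ from level to level? The level is B3LYP-D3(BJ)/def2-SVP in the gas phase, the energies are given in electronic energy and a barrier is counted from the separated molecules, unless something else is named. The calculation gives a barrier of 7.5 kcal/mol above the separated molecules, in electronic energy at B3LYP-D3(BJ)/def2-SVP in the gas phase.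

Now the single points. Next on the board goes a barrier of 17.4 kcal/mol above the separated molecules, in electronic energy at B3LYP/6-31G(d)//B3LYP-D3(BJ)/def2-SVP in the gas phase. Beside it we write a barrier of 7.8 kcal/mol above the separated molecules, in electronic energy at B3LYP-D3(BJ)/6-31G(d)//B3LYP-D3(BJ)/def2-SVP in the gas phase. A further single point brings a barrier of 7.0 kcal/mol above the separated molecules, in electronic energy at PBE0-D3(BJ)/def2-SVP//B3LYP-D3(BJ)/def2-SVP in the gas phase. The next line carries a barrier of 12.7 kcal/mol above the separated molecules, in electronic energy at M06-2X/6-311+G(d,p)//B3LYP-D3(BJ)/def2-SVP in the gas phase. The remaining single point gives a barrier of 15.2 kcal/mol above the separated molecules, in electronic energy at M06-2X/def2-TZVP//B3LYP-D3(BJ)/def2-SVP in the gas phase.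

What energy separates the two sides of the step? We begin again from the optimised minima, with a reaction energy that comes to -19.3 kcal/mol between the separate, relaxed molecules of the two sides, in electronic energy at B3LYP-D3(BJ)/def2-SVP in the gas phase. The same minima carry a reaction energy that comes to -12.0 kcal/mol between the separate, relaxed molecules of the two sides, in electronic energy at B3LYP/6-31G(d)//B3LYP-D3(BJ)/def2-SVP in the gas phase. Beside it stands a reaction energy that comes to -20.8 kcal/mol between the separate, relaxed molecules of the two sides, in electronic energy at B3LYP-D3(BJ)/6-31G(d)//B3LYP-D3(BJ)/def2-SVP in the gas phase. Our next entry is a reaction energy that comes to -25.8 kcal/mol between the separate, relaxed molecules of the two sides, in electronic energy at PBE0-D3(BJ)/def2-SVP//B3LYP-D3(BJ)/def2-SVP in the gas phase. The column goes on with a reaction energy that comes to -22.5 kcal/mol between the separate, relaxed molecules of the two sides, in electronic energy at M06-2X/6-311+G(d,p)//B3LYP-D3(BJ)/def2-SVP in the gas phase. We close it with a reaction energy that comes to -19.7 kcal/mol between the separate, relaxed molecules of the two sides, in electronic energy at M06-2X/def2-TZVP//B3LYP-D3(BJ)/def2-SVP in the gas phase.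

How large is each shift of the barrier against the level at which the geometry was found? Taking the levels in the same order, in electronic energy in the gas phase, the change from B3LYP-D3(BJ)/def2-SVP to B3LYP/6-31G(d)//B3LYP-D3(BJ)/def2-SVP raises the barrier, counted from the separated molecules, by 9.9 kcal/mol. Next, in electronic energy in the gas phase, the change from B3LYP-D3(BJ)/def2-SVP to B3LYP-D3(BJ)/6-31G(d)//B3LYP-D3(BJ)/def2-SVP moves the barrier, counted from the separated molecules, by 0.3 kcal/mol: the two values count as about the same. Going on down the board, in electronic energy in the gas phase, the change from B3LYP-D3(BJ)/def2-SVP to PBE0-D3(BJ)/def2-SVP//B3LYP-D3(BJ)/def2-SVP moves the barrier, counted from the separated molecules, by 0.5 kcal/mol: the two values count as about the same. On the next line, in electronic energy in the gas phase, the change from B3LYP-D3(BJ)/def2-SVP to M06-2X/6-311+G(d,p)//B3LYP-D3(BJ)/def2-SVP raises the barrier, counted from the separated molecules, by 5.2 kcal/mol. At the foot of the board, in electronic energy in the gas phase, the change from B3LYP-D3(BJ)/def2-SVP to M06-2X/def2-TZVP//B3LYP-D3(BJ)/def2-SVP raises the barrier, counted from the separated molecules, by 7.7 kcal/mol.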